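Student: How high is the barrier for this step, and how much does that number differ from one level of theory to another?

Tutor: Two bonds have to be made in `C[c:4]1[cH:9][cH:1]oc(=O)[cH:7]1.CO[C:6]#[C:3]C>>CO[C:6]1=[C:3](C)[C@H:7]2C(=O)O[C@@H:1]1[CH:9]=[C:4]2C`, namely C7-C3 and C1-C6, and as drawn nothing breaks outright. Read the two sides against each other. In `C[C:3]#[C:6]OC`, C3 carries the methyl group and C6 the methoxy group, and C3-C6 goes from a triple bond to a double bond. In the ring of `C[c:4]1[cH:9][cH:1]oc(=O)[cH:7]1`, C1 is the carbon joined to the ring oxygen, and C7 is the carbon next to the carbonyl group. C7-C4 drops to a single bond, C9-C1 drops to a single bond, and C4-C9 rises to a double bond. So the product has its ring double bond between C4, which carries a methyl group, and C9, and the ester group bridges C7 and C1.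

The step drawn here, read from left to right, is a Diels-Alder reaction of a 2-pyrone with an alkyne.

The saddle point and the minima on both sides were optimised at B3LYP-D3(BJ)/def2-SVP, and every other level you will meet here is a single point on those same structures. That leaves two open questions. How high does the saddle point stand at each level? And what reaction energy belongs to each?

The setting, unless another is named: electronic energy, B3LYP-D3(BJ)/def2-SVP, the gas phase, with a barrier measured from the separated molecules. Begin where the structures were made: the calculation finds a barrier of 19.2 kcal/mol in electronic energy above the separated molecules at B3LYP-D3(BJ)/def2-SVP in the gas phase. Staying on that basis set, the next level brings a barrier of 28.6 kcal/mol in electronic energy above the separated molecules at B3LYP/def2-SVP//B3LYP-D3(BJ)/def2-SVP in the gas phase. A new basis set comes in with the third level, and here stands a barrier of 22.4 kcal/mol in electronic energy above the separated molecules at B3LYP-D3(BJ)/def2-TZVP//B3LYP-D3(BJ)/def2-SVP in the gas phase. Another functional on that same basis set brings a barrier of 24.4 kcal/mol in electronic energy above the separated molecules at M06-2X/def2-TZVP//B3LYP-D3(BJ)/def2-SVP in the gas phase.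

Now the far end of the path, the product set against the two starting molecules. Taking the levels in the same order, the calculation opens with a reaction energy that comes to -42.1 kcal/mol in electronic energy between the separate, relaxed molecules of the two sides at B3LYP-D3(BJ)/def2-SVP in the gas phase. Next comes a reaction energy that comes to -32.7 kcal/mol in electronic energy between the separate, relaxed molecules of the two sides at B3LYP/def2-SVP//B3LYP-D3(BJ)/def2-SVP in the gas phase. The third level has a reaction energy that comes to -35.5 kcal/mol in electronic energy between the separate, relaxed molecules of the two sides at B3LYP-D3(BJ)/def2-TZVP//B3LYP-D3(BJ)/def2-SVP in the gas phase. The fourth has a reaction energy that comes to -39.0 kcal/mol in electronic energy between the separate, relaxed molecules of the two sides at M06-2X/def2-TZVP//B3LYP-D3(BJ)/def2-SVP in the gas phase.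

That brings us to your second question, taken barrier by barrier and in the same order. Set against B3LYP-D3(BJ)/def2-SVP, B3LYP/def2-SVP//B3LYP-D3(BJ)/def2-SVP raises the barrier, counted from the separated molecules, by 9.4 kcal/mol; both barriers are in electronic energy in the gas phase. Set against B3LYP-D3(BJ)/def2-SVP, B3LYP-D3(BJ)/def2-TZVP//B3LYP-D3(BJ)/def2-SVP raises the barrier, counted from the separated molecules, by 3.2 kcal/mol; both barriers are in electronic energy in the gas phase. Set against B3LYP-D3(BJ)/def2-SVP, M06-2X/def2-TZVP//B3LYP-D3(BJ)/def2-SVP raises the barrier, counted from the separated molecules, by 5.2 kcal/mol; both barriers are in electronic energy in the gas phase.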